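`OC[CH:4]=[O:1].C[CH:9](C)[CH2:8][OH:2]`

C9-C4 and H2-O1 have to be made, C9-C8 and O2-H2 have to be broken, all in this reaction: `OC[CH:4]=[O:1].C[CH:9](C)[CH2:8][OH:2]>>C[CH:9](C)[CH:4](CO)[OH:1].[O:2]=[CH2:8]`. This step is classed by the bonds that change in it: a carbon-carbon bond forms, a hydrogen-oxygen bond forms, a carbon-carbon bond breaks, a hydrogen-oxygen bond breaks, a carbon-oxygen single bond becomes a double bond and a carbon-oxygen double bond becomes a single bond; the other members are steps that start from two molecules, taken from a public data set and computed anew, that share this pattern. The sorting looks at the changing bonds and at which of them share an atom, at nothing beyond in the molecules; the members hold up to 10 non-hydrogen atoms.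

Sorting out who is who. The aldehyde partner is glycolaldehyde: C4 is its aldehyde carbon, double-bonded to O1, with one hydrogen and a hydroxymethyl group on it. The other partner is isobutanol: O2 is its hydroxyl oxygen, holding H2 and bonded to the methylene carbon C8, which has two hydrogens of its own. C8 is also bonded to C9, a methine carbon with one hydrogen and two methyl groups. Neither molecule carries a formal charge. Now the changes. C9 goes over to C4 with its hydrogen and both methyl groups: C9-C8 breaks and C9-C4 forms. H2 goes over from O2 to O1: O2-H2 breaks and H2-O1 forms. C8-O2 rises to a double bond and C4-O1 drops to a single bond. At the saddle point the reacting atoms form a ring of six atoms. Out come two molecules: a diol whose C4 now bears the isopropyl group and the new O1-H2 hydroxyl, and formaldehyde, made of C8 and O2.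

Electronic energies in the gas phase, barriers from the separated molecules; both levels on geometries from B3LYP-D3(BJ)/def2-SVP. This step's barrier reads 64.5 kcal/mol at B3LYP-D3(BJ)/def2-SVP and 76.6 kcal/mol at ωB97M-V/def2-TZVP, a move by +12.1 kcal/mol. Among the 119 steps of its class computed alike the median move is +9.9 kcal/mol; between +7.4 kcal/mol and +12.7 kcal/mol lie eight of ten: this step lies inside that span. Take the barrier at B3LYP-D3(BJ)/def2-SVP of a next step computed alike and add the median of its class; the barrier at ωB97M-V/def2-TZVP should lie within 2.8 kcal/mol of that: eight of ten or more of the counted steps lay inside. If nothing is added, this step's barrier at B3LYP-D3(BJ)/def2-SVP is 12.1 kcal/mol off the one at ωB97M-V/def2-TZVP; with the median added the sum reads 74.4 kcal/mol and misses by 2.2 kcal/mol: within the allowance. This step belongs to the 119 steps counted.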